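`C[CH2:1][CH:9](C)[NH:5][NH:7]N`

Which of the bonds C1-H7, C9-C1 and N7-H7 have to be made, and which broken, in `C[CH2:1][CH:9](C)[NH:5][NH:7]N>>C[CH-:9]/[NH+:5]=[N:7]/N.C[CH3:1]`? Sorted by what happens to the bonds, this step stands with steps that start from one molecule, from a public data set, recomputed at one level, in which likewise a carbon-hydrogen bond forms, a carbon-carbon bond breaks, a hydrogen-nitrogen bond breaks and a nitrogen-nitrogen single bond becomes a double bond. The sorting looks at the changing bonds and at which of them share an atom, at nothing beyond in the molecule; the members hold up to 10 non-hydrogen atoms.

Now read the drawing with me. The reactant is one open-chain molecule: a four-carbon skeleton carrying a chain of three nitrogen atoms. What stands at C9? You find a methyl group, one hydrogen, C1 and N5. C1 is a methylene carbon, and it bears a methyl group besides its bond to C9. N5 carries one hydrogen and links C9 to N7. N7 bears H7 and the terminal amino group.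

Which bonds are lost? C9-C1 breaks, and N7-H7 breaks. And what is new at C1? C1-H7 forms. You get two molecules from the one. The small one is ethane, which holds C1 and H7. What is new in the other is the double bond drawn between N5 and N7. There N5 carries a formal positive charge, C9 carries a formal negative charge beside its methyl group and one hydrogen, and N7 bears the amino group and no hydrogen.

In this class one molecule passes through the saddle point; level, geometries and harmonic frequencies: B3LYP-D3(BJ)/def2-SVP, gas phase; both barriers count from the minimum at the reactant end of the path. To the electronic barrier is added the change in zero-point energy, the energy that a molecule's vibrations keep even at absolute zero. A correction of -4.8 kcal/mol leads from this step's barrier of 60.7 kcal/mol in electronic energy to 55.9 kcal/mol with zero-point energy. Counted over 51 of the class's steps, the correction has a median of -5.3 kcal/mol; the middle four fifths reach from -6.0 kcal/mol to -4.7 kcal/mol; the step told here lies inside that range. The rule to carry over: electronic barrier less 5.3 kcal/mol gives the barrier with zero-point energy, within 0.7 kcal/mol for at least four in five counted steps. The rule's answer for this step is 55.4 kcal/mol, the calculated barrier 55.9 kcal/mol; they part by 0.5 kcal/mol: inside the margin. On the same geometries the more reliable ωB97M-V/def2-TZVP gives this step an electronic barrier of 67.9 kcal/mol.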